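`N#C[c:3]1[cH:8][cH:4]o[cH:6]1.N/C(=[O+]\[B-](Cl)(Cl)Cl)[CH:2]=[CH2:9]`

Six atoms make up the ring in which everything happens: C4, C8, C3 and C6 from the furan `N#Cc1ccoc1`, and C2 and C9 from the acrylamide that carries boron trichloride on its oxygen, `C=C/C(N)=[O+]/[B-](Cl)(Cl)Cl`. With labels the step is `N#C[c:3]1[cH:8][cH:4]o[cH:6]1.N/C(=[O+]\[B-](Cl)(Cl)Cl)[CH:2]=[CH2:9]>>N#C[C:3]1=[CH:8][C@@H:4]2O[C@H:6]1[C@@H:2](/C(N)=[O+]/[B-](Cl)(Cl)Cl)[CH2:9]2`. Two bonds form, C4-C9 and C6-C2. In the furan, C4-C8 drops to a single bond and C3-C6 drops to a single bond, while C8-C3 rises to a double bond. In the alkene partner, C9-C2 drops to a single bond. The cyano group stays on C3, so it ends up on the new double bond of the oxygen-bridged bicycle `N#CC1=C[C@H]2C[C@H](/C(N)=[O+]/[B-](Cl)(Cl)Cl)[C@@H]1O2`. The transition state studied here is the exo one, with the amide s-cis and boron anti.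

As a bench chemist I want one figure from such a study: how high is the barrier? That question hides two others. From where is the height counted, and which method gives the energy?

A convention comes before any figure: what follows is electronic energy at ωB97M-V/def2-TZVP on geometries from B3LYP-D3(BJ)/def2-SVP in the gas phase wherever nothing else is named, with each barrier counted from the separated molecules. On that footing the saddle point has a barrier in electronic energy above the separated molecules at ωB97M-V/def2-TZVP//B3LYP-D3(BJ)/def2-SVP in the gas phase that comes to 15.2 kcal/mol.

Now the starting point of the count. What does the same saddle point cost when the two molecules already hold on to one another? The answer is a barrier in electronic energy above the complex of the two partners at ωB97M-V/def2-TZVP//B3LYP-D3(BJ)/def2-SVP in the gas phase that comes to 26.3 kcal/mol.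

How does the method of the energy matter, with the geometries left untouched? Side by side, the barrier in electronic energy above the separated molecules in the gas phase, always with the saddle point and the minima on both sides as optimised at B3LYP-D3(BJ)/def2-SVP, comes to 9.4 kcal/mol at B3LYP-D3(BJ)/def2-SVP, 9.3 kcal/mol at B3LYP-D3(BJ)/6-31G(d), 12.8 kcal/mol at M06-2X/6-311+G(d,p), 11.4 kcal/mol at M06-2X/6-31G(d) and 15.2 kcal/mol at ωB97M-V/def2-TZVP. Each method can then be held against the one that supplied the geometries. With the other small basis, set against B3LYP-D3(BJ)/def2-SVP, B3LYP-D3(BJ)/6-31G(d)//B3LYP-D3(BJ)/def2-SVP moves the barrier, counted from the separated molecules, by 0.1 kcal/mol, which counts as about the same, both in electronic energy in the gas phase. With the second functional in its small basis, set against B3LYP-D3(BJ)/def2-SVP, M06-2X/6-31G(d)//B3LYP-D3(BJ)/def2-SVP raises the barrier, counted from the separated molecules, by 2.1 kcal/mol, both in electronic energy in the gas phase. With that functional in its extended basis, set against B3LYP-D3(BJ)/def2-SVP, M06-2X/6-311+G(d,p)//B3LYP-D3(BJ)/def2-SVP raises the barrier, counted from the separated molecules, by 3.4 kcal/mol, both in electronic energy in the gas phase.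

One figure remains, the distance between the two starting points at the method of the geometries: counted from the complex of the two partners the barrier in electronic energy at B3LYP-D3(BJ)/def2-SVP in the gas phase is 14.9 kcal/mol higher than counted from the separated molecules. The depth of the complex is no sharp number here: in a double-zeta basis close partners borrow each other's basis functions, and that lowers both the complex and the transition state by a few kcal/mol against the separated molecules.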